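How do the chair path and the boat path of this allyl ether's rearrangement compare?

Let us start with the molecule as drawn, `[CH2:11]=[CH:8][CH2:2][O:12][c:3]1[cH:4][cH:5][c:9](OCC)[cH:10][cH:6]1`. It is a benzene ring with two oxygens on opposite corners. One oxygen, O12, sits on the ring carbon C3 and carries the allyl chain: C2 is the methylene bonded to O12, C8 is the next carbon along, and C11 is the terminal methylene, joined to C8 by a double bond. The other oxygen belongs to the ethoxy group and stands on C9. Next to C3 lies C4, a ring carbon that bears a hydrogen and no substituent. Beyond it comes C5, which also bears a hydrogen and links C4 to C9. On the other side of the ring, C6 and C10 lead from C3 round to C9.

What has to happen can be read off the labelled reaction, `CCO[c:9]1[cH:5][cH:4][c:3]([O:12][CH2:2][CH:8]=[CH2:11])[cH:6][cH:10]1>>CCO[C:9]1=[CH:5][C@@H:4]([CH2:11][CH:8]=[CH2:2])[C:3](=[O:12])[CH:6]=[CH:10]1`. C4-C11 forms and O12-C2 breaks. C3-O12 rises to a double bond, and C3 becomes a ketone carbon. In the chain, C2-C8 rises to a double bond while C8-C11 drops to a single bond. C4-C3 and C4-C5 each drop to a single bond, and C4 ends up holding its hydrogen and the allyl chain. The product keeps a six-membered carbon ring. It is drawn as `[CH2:2]=[CH:8][CH2:11][C@H:4]1[CH:5]=C(OCC)C=C[C:3]1=[O:12]` on the boat path and as `[CH2:2]=[CH:8][CH2:11][C@@H:4]1[CH:5]=[C:9](OCC)[CH:10]=[CH:6][C:3]1=[O:12]` on the chair path; the two drawings are mirror images, but the configuration drawn at C4 is arbitrary, since each path gives both enantiomers.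

Here is the fork. Both paths make and break the very same bonds, and the six atoms C3, O12, C2, C8, C11 and C4 form the ring of the transition state. The paths differ by name: one goes through a boat, the other through a chair.

What would one expect from the structures alone? The forecaster reasoned that the unsubstituted allyl chain would offer nothing to tell the two shapes apart. The forecaster judged that the remote ethoxy group would ease both paths equally. The forecaster thought that the cost of breaking up the ring's pi system would be identical for both shapes. It reasoned that the chair would keep C11 and C4 staggered. It reasoned that the boat would eclipse the two partial pi systems and bring the chain closer over the ring. The forecaster expected that the chair path would have the lower barrier, and it guessed a definite size for the gap.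

Unless something else is named, an energy here is an electronic energy at ωB97M-V/def2-TZVP on geometries from B3LYP-D3(BJ)/def2-SVP in the gas phase, and a barrier is counted from the reactant at its lowest located minimum. The blind forecast that the chair path would have the lower barrier holds: the barrier in electronic energy above the reactant at its lowest located minimum at ωB97M-V/def2-TZVP//B3LYP-D3(BJ)/def2-SVP in the gas phase on the chair path, 38.0 kcal/mol, is lower than that on the boat path, 44.1 kcal/mol. As for the size of the separation, the blind forecast of 3.0 kcal/mol for the gap by which the chair path would lie below the other, both barriers taken in electronic energy above the reactant at its lowest located minimum at ωB97M-V/def2-TZVP//B3LYP-D3(BJ)/def2-SVP in the gas phase, came out 3.1 kcal/mol too small. Written as a single figure, the barrier in electronic energy above the reactant at its lowest located minimum at ωB97M-V/def2-TZVP//B3LYP-D3(BJ)/def2-SVP in the gas phase of the chair path lies 6.1 kcal/mol below that of the boat path. The chair path is favoured over the boat path, of the paths computed.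

Turning from the saddle points to the products, the reaction energy in electronic energy between the separate, relaxed molecules of the two sides at ωB97M-V/def2-TZVP//B3LYP-D3(BJ)/def2-SVP in the gas phase on the boat path, 5.0 kcal/mol, and that on the chair path, 5.3 kcal/mol, are about the same. The small gap between them can only come from the conformers computed.

What tells the two transition states apart? For that we need a measure of how far a bond has changed, and by bond order is meant the Wiberg bond order in the IAO basis, at B3LYP-D3(BJ)/def2-SVP. The transition state is central in both paths. The two paths are about the same in the mean share of their change in bond order that the two forming and breaking bonds have made and the share of its change in bond order that C4-C11 has made, all at the transition state. The bond to look at next is the one that breaks. The share of its change in bond order that O12-C2 has made at the chair transition state, 69%, is smaller than that at the boat transition state, 75%. Beside the bond that forms, at the boat transition state, C4-C11 is less advanced than O12-C2, and O12-C2 is further along than C4-C11 at the chair transition state. The calculation also assigns each transition state a synchronicity, and the synchronicity at the chair transition state, 0.71, is larger than that at the boat transition state, 0.62.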